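Look at what sits on the reacting atoms in this reaction: `C[Si](C)(C)[N:7]=[N+:4]=[N-:9].CO[C:6]#[CH:1]>>CO[c:6]1[n:7]([Si](C)(C)C)[n:4][n:9][cH:1]1`. As drawn, from left to right, this step is a 1,3-dipolar cycloaddition of an azide to an alkyne. What does the azide carry? Its chain of three nitrogens runs N7, N4, N9, and N7 bears a trimethylsilyl group: one silicon with three methyl groups on it. N4, in the middle of the chain, carries the formal positive charge. N9, at the end, carries the formal negative charge and bears no substituent. And the alkyne? Its triple bond joins C6 and C1. C6 bears a methoxy group through its oxygen, and C1 bears a hydrogen.

Which atoms meet? Read it off the labels. N7, the nitrogen with the silyl group, ends up joined to C6, the carbon with the methoxy group: N7-C6 forms. N9 ends up joined to C1: N9-C1 forms. That makes two new bonds in the same step, each joining one end of the azide chain to one carbon of the alkyne. What about the bonds already there? N7-N4 and N4-N9, each drawn double in the azide, and C6-C1, drawn triple in the alkyne, all remain as bonds between the same atoms. At the saddle point the reacting atoms N7, N4, N9, C1 and C6 form a ring of five atoms.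

The product has a new five-membered ring of three nitrogens and two carbons, with no formal charges. In it N7 bears the silyl group, C6 the methoxy group and C1 its hydrogen.

On geometries from B3LYP-D3(BJ)/def2-SVP throughout: electronic energies in the gas phase, with barriers from the separated molecules. The barrier of this step: 23.1 kcal/mol at M06-2X/def2-TZVP; 20.3 kcal/mol at ωB97M-V/def2-TZVP; the move, -2.8 kcal/mol. Eight of ten of the 125 steps of its class computed alike show a move between -3.2 kcal/mol and -2.3 kcal/mol, with a median of -2.7 kcal/mol: this step lies inside that span. What to allow for on a next step of this class computed alike: 0.5 kcal/mol around the barrier at M06-2X/def2-TZVP with the class's median added, as in eight of ten or more of these steps. Tried on this step: 20.4 kcal/mol expected, 20.3 kcal/mol found at ωB97M-V/def2-TZVP: off by 0.1 kcal/mol, inside the allowance.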